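`C[CH:1]=O.N/[N:6]=[CH:9]\N`

Note to self, start from the drawing. On the aldehyde side, C1 carries a methyl group, a doubly bonded oxygen and the hydrogen H1; on the partner, C9 carries an amino group and a hydrogen, N6 carries a second amino group, and a double bond joins C9 to N6: `C[CH:1]=O.N/[N:6]=[CH:9]\N>>C[C:1](=O)[C@@H:9](N)[NH:6]N`. Sorted by what happens to the bonds, this step stands with steps that start from two molecules, from a public data set, recomputed at one level, in which likewise a carbon-carbon bond forms, a hydrogen-nitrogen bond forms, a carbon-hydrogen bond breaks and a carbon-nitrogen double bond becomes a single bond. The class takes in which changing bonds share an atom and leaves out all else in a structure; in size the members go up to 10 non-hydrogen atoms. Acetaldehyde, `C[CH:1]=O`, supplies C1 and H1. The partner, `N/[CH:9]=[N:6]\N`, is an open chain of one carbon and three nitrogens, and it supplies C9 and N6. Both molecules are uncharged as drawn. Between them, C1-C9 forms as a new carbon-carbon bond, H1-N6 forms as a new bond to nitrogen, C1-H1 breaks, and C9-N6 drops to a single bond. At the saddle point the reacting atoms C1, C9, N6 and H1 make up a ring of four atoms. In the product `C[C:1](=O)[C@@H:9](N)[NH:6]N`, a ketone, C1 now bears C9 in place of H1, C9 is a stereocentre bearing C1, N6, its amino group and its hydrogen, and N6 bears the former H1 beside C9 and its amino group. B3LYP-D3(BJ)/def2-SVP, gas phase, for energies, geometries and harmonic frequencies alike; in this class two molecules meet at the saddle point, and both barriers count from the separated molecules. The energy that vibrations keep at absolute zero, the zero-point energy, differs between starting point and saddle point: that difference is added to the electronic barrier. With zero-point energy the barrier of this step reads 44.9 kcal/mol, in electronic energy 44.7 kcal/mol: they differ by the correction, +0.2 kcal/mol. 75 steps counted for the class: a median correction of -1.8 kcal/mol, four in five between -2.5 kcal/mol and -0.5 kcal/mol; this step's correction lies over that range. An estimate for a further step of the class: its electronic barrier with 1.8 kcal/mol taken off, give or take 1.3 kcal/mol; at least four counted steps in five bear that out. Here: 44.7 kcal/mol less 1.8 kcal/mol leaves 42.9 kcal/mol, against 44.9 kcal/mol computed: 2.0 kcal/mol apart, outside the margin. B3LYP-D3(BJ)/def2-SVP puts this step's electronic barrier too low: on the same geometries ωB97M-V/def2-TZVP gives 53.6 kcal/mol.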